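`[CH3:7][OH:6].C[C:5](C)=[N:4]c1ccc(C#N)cc1`

Two bonds have to be made, H7-C5 and H6-N4, and two have to be broken, H7-C7 and O6-H6, in this reaction: `[CH3:7][OH:6].C[C:5](C)=[N:4]c1ccc(C#N)cc1>>[CH2:7]=[O:6].C[CH:5](C)[NH:4]c1ccc(C#N)cc1`. The step drawn here, read from left to right, is an uncatalysed transfer of two hydrogens from an alcohol to an imine. The alcohol is methanol: its carbon C7 carries three hydrogens, H7 among them, and its oxygen O6 carries H6. The imine is derived from acetone: C5 bears two methyl groups and is double-bonded to N4, and N4 bears a benzene ring with a cyano group para to the nitrogen. H7 passes from C7 to C5, and H6 passes from O6 to N4. C7-O6 rises to a double bond, which turns methanol into formaldehyde, with two hydrogens on C7 and none on O6. C5-N4 drops to a single bond, which turns the imine into an amine. In that amine, C5 carries the former H7 beside its two methyl groups, making an isopropyl group on the nitrogen, and N4 carries the former H6 beside C5 and the ring. All four molecules are drawn neutral. Barriers are told in electronic energy, at B3LYP-D3(BJ)/def2-SVP; barriers are heights above the separated molecules; nothing was optimised in a solvent model: the gas-phase geometries are kept, and the energy in such a model is computed on them as they are. For this step a barrier of 19.7 kcal/mol in the gas phase stands beside one of 21.5 kcal/mol in a conductor-like polarizable continuum model of acetonitrile, a shift of +1.8 kcal/mol with the change of medium. Among the steps counted for the class, 167 in all, the same change of medium shifts the barrier by +1.3 kcal/mol in the median, and by +0.6 kcal/mol to +1.9 kcal/mol in eight of ten; this step, itself counted, lies within that span. If a further step of this class is in question, the barrier in the conductor-like model of acetonitrile is estimated as the one in the gas phase plus 1.3 kcal/mol; the margin that goes with the estimate is 0.7 kcal/mol, the farthest that the span runs from its median; the margin tells how well the one medium's barrier can stand in for the other's, nothing on the continuum model's accuracy; with 0.7 kcal/mol of margin on 1.3 kcal/mol, eight cases of ten share the sign of the shift, while its size runs from +0.6 kcal/mol to +1.9 kcal/mol. Worked through for this step, 19.7 kcal/mol plus 1.3 kcal/mol equals 21.0 kcal/mol, beside 21.5 kcal/mol computed in the conductor-like model of acetonitrile; the gap, 0.5 kcal/mol, lies inside the margin; had nothing been added, 1.8 kcal/mol would lie between the two. On the same geometries the more reliable ωB97M-V/def2-TZVP gives this step a gas-phase barrier of 31.4 kcal/mol.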